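Before any barrier is quoted, what do the structures themselves say? The reaction as drawn is `Clc1ccc([CH:1]=[N+:8]=[N-:5])cc1.CS[C:6]#[C:4]C>>CS[C:6]1=[C:4](C)[N:5]=[N:8][C@H:1]1c1ccc(Cl)cc1`. On the diazo side, C1 carries a hydrogen and a chlorophenyl ring and is bonded to N8, with N5 at the end of the chain. On the alkyne side, C6 carries a methylthio group and C4 carries a methyl group. In the product, C1-C6 and N5-C4 are new bonds, and C1, N8, N5, C4 and C6 make up a ring of five atoms. As drawn, from left to right, this step is a 1,3-dipolar cycloaddition of a diazo compound to an alkyne.

That much can be read without a calculation. What stays open is a number. How high is the saddle point between these two ends? From where is it measured? Does the figure stand still when the method of evaluating the energy changes?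

A barrier means nothing until its terms are fixed. Energies are given in electronic energy at ωB97M-V/def2-TZVP//B3LYP-D3(BJ)/def2-SVP in the gas phase and a barrier is counted from the separated molecules, unless something else is named. On those terms the calculation finds a 15.6 kcal/mol barrier above the separated molecules, in electronic energy at ωB97M-V/def2-TZVP//B3LYP-D3(BJ)/def2-SVP in the gas phase.

Yet the two partners also form a complex at the reactant end of the path, and that minimum is a starting point as well. The same saddle point then carries a 20.5 kcal/mol barrier above the complex of the two partners, in electronic energy at ωB97M-V/def2-TZVP//B3LYP-D3(BJ)/def2-SVP in the gas phase. How far apart do the two zeros lie at the geometry's own level? Counted from the complex of the two partners the barrier in electronic energy at B3LYP-D3(BJ)/def2-SVP in the gas phase is 6.9 kcal/mol higher than counted from the separated molecules. Keep basis-set superposition in mind: with a double-zeta basis, partners that sit close use each other's basis functions, so the complex and the saddle point both come out a few kcal/mol too low relative to the separated molecules.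

The method still has to be examined. Keep the structures fixed, keep the zero at the separated molecules, and change how the energy is evaluated: what becomes of the barrier? One set of structures, the saddle point and the minima on both sides as optimised at B3LYP-D3(BJ)/def2-SVP, gives a barrier in electronic energy above the separated molecules in the gas phase of 11.9 kcal/mol at B3LYP-D3(BJ)/def2-SVP, 11.6 kcal/mol at PBE0-D3(BJ)/def2-SVP, 16.1 kcal/mol at ωB97X-D/def2-SVP, 18.9 kcal/mol at ωB97X-D/def2-TZVP and 15.6 kcal/mol at ωB97M-V/def2-TZVP.

How far does each value stand from the geometry's own? Going from B3LYP-D3(BJ)/def2-SVP to PBE0-D3(BJ)/def2-SVP//B3LYP-D3(BJ)/def2-SVP, in electronic energy in the gas phase, moves the barrier, counted from the separated molecules, by 0.3 kcal/mol: the two values count as about the same. Next, going from B3LYP-D3(BJ)/def2-SVP to ωB97X-D/def2-SVP//B3LYP-D3(BJ)/def2-SVP, in electronic energy in the gas phase, raises the barrier, counted from the separated molecules, by 4.2 kcal/mol. Last, going from B3LYP-D3(BJ)/def2-SVP to ωB97X-D/def2-TZVP//B3LYP-D3(BJ)/def2-SVP, in electronic energy in the gas phase, raises the barrier, counted from the separated molecules, by 7.0 kcal/mol.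

One question remains: where does the step lead? The step shows a reaction energy of -42.0 kcal/mol between the minima at the two ends of the path, in electronic energy at B3LYP-D3(BJ)/def2-SVP in the gas phase. The same path shows a reaction energy of -47.2 kcal/mol between the minima at the two ends of the path, in electronic energy at ωB97M-V/def2-TZVP//B3LYP-D3(BJ)/def2-SVP in the gas phase.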